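The bonds to make and to break are read off the labelled atoms of this reaction: `C[Si](C)(C)O[C:7](=[CH2:6])[N-:2][N+:1]#[C:9]C>>C[Si](C)(C)O[C:7]1=[N:2][N:1]=[C:9](C)[CH2:6]1`. The step drawn here, read from left to right, is a 1,5-electrocyclisation of an N-vinyl nitrile imine. One bond has to be made, C9-C6. No bond is lost outright: every other change lies between atoms that stay joined. The reactant is an open chain with five atoms in a row: C6, C7, N2, N1, C9. C6 is a methylene end, carrying two hydrogens and joined to C7 by a double bond. C7 carries the oxygen of the trimethylsilyl ether and no hydrogen. N2 stands next to C7 with a formal minus charge, and N1 stands next to N2 with a formal plus charge. N1 is joined to C9 by a triple bond as drawn, and C9 carries a methyl group. The two ends of the chain, C6 and C9, are the atoms that have to meet. The silicon and its three methyl groups stand outside the changing bonds. In the product, C9-C6 closes a five-membered ring of C7, N2, N1, C9 and C6. N2-C7 rises to a double bond, C9-N1 drops from a triple to a double bond, and C7-C6 drops to a single bond. C6 is now a ring methylene between C7, which keeps its oxygen, and C9, which keeps its methyl group. The formal charges on N2 and N1 are gone. Electronic energies in the gas phase, barriers from the reactant at its lowest located minimum; both levels on geometries from B3LYP-D3(BJ)/def2-SVP. At B3LYP-D3(BJ)/def2-SVP this step's barrier is 15.0 kcal/mol, at B3LYP-D3(BJ)/def2-TZVP 14.3 kcal/mol: a move by -0.7 kcal/mol. The class's own record, 100 steps computed alike: a median move of -1.2 kcal/mol, eight of ten from -1.5 kcal/mol to -0.8 kcal/mol: this step lies over the upper end of that span. A next step of this class computed alike: its barrier at B3LYP-D3(BJ)/def2-SVP plus the class's median, give or take 0.4 kcal/mol, is what to expect at B3LYP-D3(BJ)/def2-TZVP: it held in eight of ten or more of these steps. This step's own sum, 13.8 kcal/mol, misses its barrier at B3LYP-D3(BJ)/def2-TZVP by 0.5 kcal/mol: more than the allowance; with nothing added the two barriers lie 0.7 kcal/mol apart; this step is itself among the 100 steps counted.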